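What does this step cost, and how far apart are the two reacting carbons at the saddle point: `c1(C)ccc(CSc2oc(-c3[c:5](O)[cH:7][c:3](C)cc3)nn2)cc1.[CH3:1]>>c1c(ccc(C)c1)CSc1nnc(o1)C1C=C[C:3]([C@@H:7]([CH3:1])[C:5]=1O)C`?

The forecaster pictured the methyl radical attacking ring carbon C7 and turning it into a saturated carbon, with a cyclohexadienyl radical as the result. What happens here is an attack of a small carbon radical on a carbon of a six-membered aromatic ring. Look at the labels in the ring. C3 carries a methyl group, C5 carries the hydroxyl group, and C7 is the ring carbon between them, with one hydrogen. The carbon of the methyl radical is C1, and the one bond that forms is C7-C1. In the product, C3-C7 and C7-C5 are both drawn as single bonds.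

The forecaster reasoned that a new carbon-carbon sigma bond would pay for what the ring gives up. The unpaired electron would spread over C3, C5 and the ring carbon para to C7. The forecaster expected the methyl group on C3 to give slight stabilisation and the oxygen lone pair on C5 to give some further stabilisation. It reasoned that the conjugated biaryl-type system would make the ring somewhat easier to attack than plain benzene. It argued that the electron-poor oxadiazole ring would lower the ring's orbitals, which should help a mildly nucleophilic methyl radical. Against this, the methyl group on C3 and the hydroxyl group on C5 would have to bend as C7 pyramidalises. The forecaster concluded that these effects would nearly cancel and that the barrier should sit a little below that for benzene. It expected an early transition state. There the forming C7-C1 bond should be long.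

Now let us see what the calculation found for this ring. From here on, the measure is gas-phase electronic energy, from the isolated molecules. The neural network potential OrbMol v2 yielded coordinates and energies.

For the attack on C7 the computation finds a barrier of 7.1 kcal/mol. The blind forecast of 8.5 kcal/mol for the barrier lay 1.4 kcal/mol too high. Next comes a -19.9 kcal/mol reaction energy, between the separated, relaxed molecules of both sides. The barrier is that of a single initial conformer.

Now to the ring bonds on either side of C7. The ring has a C3-C7 length of 1.38 Å at the path's reactant end and a C7-C5 distance of 1.40 Å in the path's first minimum. Next come a C3-C7 distance of 1.41 Å in the transition state and a C7-C5 distance of 1.41 Å at the saddle point. Then come a C3-C7 distance of 1.50 Å in the path's last minimum and a C7-C5 distance of 1.50 Å in the path's last minimum.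

That leaves the bond between the two reacting carbons. The optimised structures give C7-C1 at 1.55 Å at the path's product end and a C7-C1 distance of 2.21 Å at the saddle. The guess of 2.29 Å for C7-C1 ended up 0.08 Å too long. The potential was built to copy ωB97M-V with def2-TZVPD. The energy of the separated reactants was raised by four tenths of a kcal/mol, a shift fitted to DFT on like steps.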